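`CCc1ccc(-[c:9]2[n:3][s:1][c:7](=O)[o:2]2)o1`

What sits on the reacting atoms, and what can be said of them with no energy in hand? C9 carries a furan ring with an ethyl group on it. C9 is bonded to N3 and O2 within a ring of five atoms; N3 is bonded to S1, S1 to C7, and C7 is bonded to O2 and bears a carbonyl oxygen. The step to examine is `CCc1ccc(-[c:9]2[n:3][s:1][c:7](=O)[o:2]2)o1>>CCc1ccc([C:9]#[N+:3][S-:1])o1.O=[C:7]=[O:2]`. The step drawn here, read from left to right, is a loss of carbon dioxide from a 1,3,4-oxathiazol-2-one to a nitrile sulfide. Two bonds break, C9-O2 and S1-C7, and C7 departs with both oxygens while C9, N3 and S1 remain on the furan side.

What could be guessed from those structures alone? The forecaster reasoned that the strong carbon-oxygen double bonds of carbon dioxide would drive the step. It thought the weakly bound nitrile sulfide would be the cost. The forecaster expected those two effects to nearly cancel, leaving the reaction slightly uphill. The forecaster argued that the barrier would need thermal activation because two ring bonds would break before those double bonds were fully formed. It also thought the ring would give up a weak stabilisation on the way up.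

A sceptic first has to fix what an energy means here: energies are given in electronic energy at ωB97M-V/def2-TZVP//B3LYP-D3(BJ)/def2-SVP in the gas phase, unless something else is named, and a barrier is counted from the reactant at its lowest located minimum. How high, then, is the saddle point? The calculation finds a barrier of 42.5 kcal/mol in electronic energy above the reactant at its lowest located minimum at ωB97M-V/def2-TZVP//B3LYP-D3(BJ)/def2-SVP in the gas phase. As for the height of that climb, the blind forecast of 32.0 kcal/mol for the barrier in electronic energy above the reactant at its lowest located minimum at ωB97M-V/def2-TZVP//B3LYP-D3(BJ)/def2-SVP in the gas phase lies 10.5 kcal/mol under the calculated value.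

Is that bare figure the one to quote? Zero-point energy is the first thing to ask about, and with it the climb comes out as a barrier of 40.4 kcal/mol in electronic energy with zero-point energy above the reactant at its lowest located minimum at ωB97M-V/def2-TZVP//B3LYP-D3(BJ)/def2-SVP in the gas phase. The enthalpy of activation is the heat content of the saddle point minus that of the reactant, with zero-point and thermal energy included at both ends. Enthalpy places the step at a barrier of 40.9 kcal/mol in enthalpy above the reactant at its lowest located minimum at ωB97M-V/def2-TZVP//B3LYP-D3(BJ)/def2-SVP in the gas phase. What does free energy say? With harmonic vibrations the computed value is a barrier of 38.8 kcal/mol in free energy (harmonic, 1 atm) above the reactant at its lowest located minimum at ωB97M-V/def2-TZVP//B3LYP-D3(BJ)/def2-SVP in the gas phase. How much hangs on the low modes? Treated in Grimme's way, they give a barrier of 39.4 kcal/mol in free energy (low modes after Grimme, 1 atm) above the reactant at its lowest located minimum at ωB97M-V/def2-TZVP//B3LYP-D3(BJ)/def2-SVP in the gas phase. The standard state is the remaining choice to check. The harmonic treatment then gives a barrier of 38.8 kcal/mol in free energy (harmonic, 1 M) above the reactant at its lowest located minimum at ωB97M-V/def2-TZVP//B3LYP-D3(BJ)/def2-SVP in the gas phase. The low-mode treatment then gives a barrier of 39.4 kcal/mol in free energy (low modes after Grimme, 1 M) above the reactant at its lowest located minimum at ωB97M-V/def2-TZVP//B3LYP-D3(BJ)/def2-SVP in the gas phase.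

Where does the step lead? The first answer is a reaction energy of 7.7 kcal/mol in electronic energy between the minima at the two ends of the path at B3LYP-D3(BJ)/def2-SVP in the gas phase. The second answer is a reaction energy of 17.5 kcal/mol in electronic energy between the minima at the two ends of the path at ωB97M-V/def2-TZVP//B3LYP-D3(BJ)/def2-SVP in the gas phase. The third answer is a reaction energy of 21.6 kcal/mol in electronic energy between the separate, relaxed molecules of the two sides at ωB97M-V/def2-TZVP//B3LYP-D3(BJ)/def2-SVP in the gas phase. The blind forecast of 6.0 kcal/mol for the reaction energy in electronic energy between the separate, relaxed molecules of the two sides at ωB97M-V/def2-TZVP//B3LYP-D3(BJ)/def2-SVP in the gas phase lies 15.6 kcal/mol under the calculated value.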